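`CC[CH:8]=[N+:1]=[N-:5].FC(F)(F)[C:7]#[CH:4]`

The ring in which the bonds change at the saddle point holds five atoms, C8, N1, N5, C7 and C4, and they carry these labels in the reaction as drawn: `CC[CH:8]=[N+:1]=[N-:5].FC(F)(F)[C:7]#[CH:4]>>CC[C@H:8]1[N:1]=[N:5][C:7](C(F)(F)F)=[CH:4]1`.

Where do these atoms start? C8, N1 and N5 form the chain of the diazo group. C8 carries an ethyl group and a hydrogen and is double-bonded to N1, and N1 is double-bonded to N5, the terminal nitrogen. As drawn, N1 has a formal positive charge and N5 a formal negative one. C7 and C4 are the two carbons of the triple bond in the alkyne: C7 carries the trifluoromethyl group and C4 a hydrogen.

Which ends meet? The two ends of the diazo chain, C8 and N5, reach across to the two alkyne carbons. C8 meets C4, the carbon with the hydrogen, and N5 meets C7, the carbon with the trifluoromethyl group. So two bonds form: C8-C4 and N5-C7.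

What becomes of the bonds already present? C8-N1 drops to a single bond and C4-C7 drops to a double bond. N1-N5 is drawn as a double bond on both sides of the arrow. No hydrogen moves and no atom leaves.

What stands at the end? The product is a ring of five atoms with a double bond between N1 and N5 and another between C7 and C4. C8 now has four single bonds, to the ethyl group, a hydrogen, N1 and C4, and it is drawn as a stereocentre. The trifluoromethyl group stays on C7, next to N5. Every atom of the product is free of formal charge.

How high is the barrier to this ring closure?

Energies are electronic, at B3LYP-D3(BJ)/def2-SVP; the barrier is counted from the complex of the two partners; each number in a solvent rests on single points at the gas-phase geometries and is set against the gas phase; 0.5 kcal/mol or less counts as about the same. In the calculation the ring closure has a barrier of 9.7 kcal/mol in the gas phase. In acetonitrile the conductor-like model lowers the barrier by 1.0 kcal/mol and SMD lowers it by 1.1 kcal/mol. In toluene the conductor-like model lowers the barrier by 0.5 kcal/mol and SMD lowers it by 0.5 kcal/mol: both count as about the same as in the gas phase. Between the two solvents in the conductor-like model the barrier differs by 0.5 kcal/mol, which counts as about the same.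

Charges are IAO charges. The labelled atoms are the diazo carbon C8, the nitrogens N1 and N5, and the alkyne carbons C7 and C4; at them C8-C4 and N5-C7 form, C8-N1 drops to a single bond, C4-C7 drops to a double bond, and N1-N5 is the bond between the two nitrogens. At the transition state the labelled atoms bear 0.15 e less charge, signs aside, than at the reactant end of the path. Take 100 steps computed alike whose labelled atoms bear over 0.10 e less charge, signs aside, at the transition state: acetonitrile in the conductor-like model lowers the barrier in 31 of them, leaves it about the same in 37 and raises it in 32; this step is among the 31 with the lower barrier; in SMD acetonitrile lowers this step's barrier.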